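To the forecaster, the structures showed a carbamoyl group that should pass from carbon to nitrogen across an imine. The reactant `C/[N:2]=[C:7](\C)[CH2:9][C:4](N)=O` carries the amide carbon C4 on the methylene carbon C9, which is joined to the imine carbon C7, and C7 is doubly bonded to N2. In the product `C[N:2]([C:4](N)=O)[C:7](C)=[CH2:9]` the same carbon C4 sits on N2. The C4-N2 bond forms, and the C9-C4 bond breaks. As drawn, C7-N2 drops to a single bond, and C9-C7 rises to a double bond. The reacting atoms N2, C7, C9 and C4 form a ring of four atoms at the transition state.

The forecaster pictured C4 as bridging N2 and C9 at once within that tight ring. It reasoned that the lone pair on N2 would attack the carbonyl carbon C4. The forecaster thought that the electrons of the C9-C4 bond would be released into the new double bond as the imine double bond shifted. The carbonyl oxygen and the amino group on C4 were expected to steady the developing tetrahedral character at that carbon, and the two methyl groups were expected to look on. The forecaster argued that a shift through such a small ring should still be costly, since no solvent or catalyst would be at hand to steady a separation of charge. Its barrier was therefore expected to lie above those of ordinary pericyclic reactions. For the geometry, the forecaster reasoned that forming and breaking at C4 would have to go on side by side, so both partial bonds should be long and close to each other in length. The forming bond was expected to be the shorter of the two, since the forecaster thought bonds from nitrogen to carbon to be shorter in any case and the carbonyl carbon to be under attack already. A central transition state was what the forecaster concluded from this.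

The optimised structures come next, starting with the bond to nitrogen. The saddle point has a C4-N2 distance of 1.59 Å at the transition state, to be set beside a C4-N2 distance of 1.40 Å at the product end of the path. For this contact, the blind forecast of 1.95 Å for C4-N2 at the transition state was 0.36 Å too long. The bond to the methylene carbon begins with a C9-C4 distance of 1.54 Å at the reactant end of the path and reaches a C9-C4 distance of 2.03 Å at the transition state. The forecast of 2.05 Å for C9-C4 was 0.02 Å too long, which counts as a hit.

How far the bonds have come is a matter of bond orders; charges are IAO charges and bond orders are Wiberg bond orders in the IAO basis, at B3LYP-D3(BJ)/def2-SVP. The bridging carbon is held by a C4-N2 bond order of 0.71 at the transition state and a C9-C4 bond order of 0.48. The frame beneath it shows a C9-C7 bond order of 1.15 and a C7-N2 bond order of 1.61. In terms of progress, C4-N2 has made 65% of its change in bond order, and C9-C4 has made 50% of its change in bond order. In the calculation, at the transition state, C9-C4 is less advanced than C4-N2. Over the pair, the two forming and breaking bonds have made 57% of their change in bond order on average at the transition state. On the place of the saddle point along the path, the blind forecast that the transition state would be central holds: the saddle point is central.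

The charges tell where the electrons go on the way up. The nitrogen starts with a charge of -0.29 e on N2 at the reactant end of the path and has a charge of -0.09 e on N2 at the transition state. The methylene carbon goes from a charge of -0.32 e on C9 at the reactant end of the path to a charge of -0.48 e on C9 at the transition state. The migrating carbon bears a charge of 0.44 e on C4 at the reactant end of the path and then a charge of 0.47 e on C4 at the transition state.

What remains is the energy, and a convention is needed for it: unless something else is named, an energy here is an electronic energy at M06-2X/def2-TZVP on geometries from B3LYP-D3(BJ)/def2-SVP in the gas phase, and a barrier is counted from the minimum at the reactant end of the path. The two minima are linked by a reaction energy of -1.6 kcal/mol in electronic energy between the minima at the two ends of the path at M06-2X/def2-TZVP//B3LYP-D3(BJ)/def2-SVP in the gas phase. The height of the saddle point was evaluated with three functionals on one set of geometries. One of them yields a barrier in electronic energy above the minimum at the reactant end of the path at B3LYP-D3(BJ)/def2-SVP in the gas phase that comes to 57.4 kcal/mol. A second yields a barrier in electronic energy above the minimum at the reactant end of the path at ωB97M-V/def2-TZVP//B3LYP-D3(BJ)/def2-SVP in the gas phase that comes to 57.2 kcal/mol. The third functional leads to a barrier in electronic energy above the minimum at the reactant end of the path at M06-2X/def2-TZVP//B3LYP-D3(BJ)/def2-SVP in the gas phase that comes to 57.4 kcal/mol. Against that value, the blind forecast of 38.0 kcal/mol for the barrier in electronic energy above the minimum at the reactant end of the path at M06-2X/def2-TZVP//B3LYP-D3(BJ)/def2-SVP in the gas phase was 19.4 kcal/mol too low.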